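Question: for the ring closure of `[H]/N=C(\C#N)OCC` to `C[C@@H]1N[C+]=C([NH-])O1`, what does a forecast from the structures alone say about the barrier and the transition state, and what does the calculation give?

The labelled reaction is `[H]/N=C(/O[CH2:6]C)[C:2]#[N:4]>>C[C@H:6]1OC([NH-])=[C+:2][NH:4]1`. As drawn, the oxygen-bound carbon of the ethoxy group, C6, gives up H6. The nitrogen of the cyano group, N4, takes that hydrogen. In the same step C6 is joined to N4, so a five-membered ring closes that holds the ether oxygen, the carbon bearing the exocyclic nitrogen, C2, N4 and C6. The product is drawn with a positive formal charge on C2 and a negative formal charge on the exocyclic nitrogen.

The forecaster thought at once of an insertion of the cyano nitrogen into a bond between carbon and hydrogen. It pictured the hydrogen moving between two atoms that are themselves becoming bonded, so that a tight arrangement of three centres would sit on top of a ring closure. The forecaster reasoned that such a hydrogen shift should be costly, because the bridging hydrogen could not keep good overlap with both partners at once. It reasoned further that the lone pair of the cyano nitrogen would point along the axis of the cyano group, so that this group would have to bend before it could accept either the hydrogen or the carbon. The forecaster judged the charge-separated product to be very unfavourable in the given medium, and it expected the methyl group and the ether oxygen to offer only limited help. From a step of that kind the forecaster inferred that the transition state should look like the product. It expected the new bond from carbon to nitrogen to be close to its final length there, and it expected the bond from nitrogen to hydrogen to be only slightly stretched. For the barrier it guessed a value typical of three-centre hydrogen shifts, which it expected the charge separation to push up further.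

Now the computed geometry, beginning with the hydrogen. The optimised saddle point has N4-H6 at 1.01 Å at the transition state, and the ring product shows N4-H6 at 1.02 Å at the product end of the path. On this distance, the blind forecast of 1.28 Å for N4-H6 at the transition state is 0.27 Å longer than the calculated value. The bond that H6 leaves starts as C6-H6 at 1.10 Å at the reactant end of the path, and the saddle point shows C6-H6 at 2.03 Å at the transition state. The ring-closing contact comes next: the calculation finds C6-N4 at 2.22 Å, to be set beside C6-N4 at 1.49 Å at the product end of the path. The blind forecast of 1.58 Å for C6-N4 at the transition state is 0.64 Å shorter than the calculated value.

The motion across the saddle point is described by a single imaginary frequency of 1143i cm-1, and of the stretching of the three forming and breaking bonds in the imaginary mode, C6-H6 makes up 96%.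

How far has each bond come? For this question the bond orders are of Wiberg's kind, in the IAO basis and the charges are IAO charges. C6-H6 has covered 95% of the way to its product bond order at the transition state, and N4-H6 has covered 93% of the way to its product bond order. For the ring closure, C6-N4 has covered 45% of the way to its product bond order. On average the three forming and breaking bonds stand at 78% of their change in bond order. Regarding the place of the saddle point on the path, the blind forecast that the transition state would be late holds: the transition state is late.

What remains is the height of the climb. By convention, energies are given in electronic energy at B3LYP-D3(BJ)/def2-SVP in the gas phase, unless something else is named, and a barrier is counted from the minimum at the reactant end of the path. Between the two ends the computation yields a 20.8 kcal/mol reaction energy in electronic energy between the minima at the two ends of the path at B3LYP-D3(BJ)/def2-SVP in the gas phase. The saddle point stands at a barrier of 75.0 kcal/mol in electronic energy above the minimum at the reactant end of the path at B3LYP-D3(BJ)/def2-SVP in the gas phase. For this last item, the blind forecast of 72.0 kcal/mol for the barrier in electronic energy above the minimum at the reactant end of the path at B3LYP-D3(BJ)/def2-SVP in the gas phase lies 3.0 kcal/mol under the calculated value. On the same geometries the more reliable ωB97M-V/def2-TZVP gives this step a barrier of 84.0 kcal/mol.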